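How far along its path does the saddle point of this step lie, and where does that place it among the steps of its own class?

Begin at the reactant end of the path, before any bond has started to change, and we will go through the structures slowly. The reaction as drawn is `C[Si:4](C)(C)[N:7](c1ccc(Cl)cc1)[CH:5]=[O:9]>>C[Si:4](C)(C)[O:9]/[CH:5]=[N:7]/c1ccc(Cl)cc1`. As drawn, from left to right, this step is a 1,3-shift of a silyl group from nitrogen to oxygen.

Take the molecule on the left atom by atom. Si4 carries three methyl groups, and its fourth neighbour is N7. N7 is the nitrogen of a formamide: its other two neighbours are the formyl carbon C5 and a phenyl ring, and that ring bears a chlorine at the position para to N7. C5 carries one hydrogen and is double-bonded to O9. O9 has C5 as its sole neighbour at this end of the path. Read along the connections, the four labelled atoms make a chain: Si4 to N7, N7 to C5, C5 to O9.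

Now the molecule on the right. It holds the same atoms, so the two ends of the path are isomers, and neither carries a formal charge. Si4 keeps its three methyl groups, and its fourth neighbour is now O9. O9 links Si4 to C5. C5 keeps its hydrogen. N7 has two neighbours here, C5 and the chlorinated ring.

Compare the two drawings and the bond changes can be read off one at a time. One bond forms: Si4-O9 is the new bond. One bond breaks: Si4-N7 is lost. Two other bonds change their order: N7-C5 rises to a double bond, and C5-O9 drops to a single bond. Everything outside these four atoms stays as drawn: the methyl groups on silicon, the hydrogen on C5, the ring on nitrogen and the chlorine on that ring. The two bonds to watch along the path are therefore the pair at silicon, Si4-O9 and Si4-N7.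

At B3LYP-D3(BJ)/def2-SVP in the gas phase: electronic energies, counted from the minimum at the reactant end of the path; a bond's progress is the share made of its change in Wiberg bond order between the path's two ends. 20.5 kcal/mol up to the saddle point, +2.1 kcal/mol from end to end of the path. The saddle point has Si4-O9 at 2.01 Å (bond order 0.39) and Si4-N7 at 2.13 Å (bond order 0.41). There the two forming and breaking bonds have come 51% of their way on the mean; in its class, 46 steps computed alike, the median is 51% and eight of ten lie between 48% and 55%: this step lies inside that span. Of these steps the half with a reaction energy of +9.2 kcal/mol or under has its saddle points at a median of 49%, the other half at 53%: in this class the bonds have come less far at the saddle points of the less uphill steps; this step is of the less uphill half. Taken class by class, 87 classes computed alike: the classes' saddle points lie at a median of 27% in the third with the most downhill median reaction energies (-107.9 kcal/mol to -31.5 kcal/mol), 39% in the middle third, 51% in the third at the uphill end (-9.5 kcal/mol to +39.7 kcal/mol); this step's class, at +9.2 kcal/mol, belongs to the last third; for related steps textbooks know this direction, the more downhill the earlier the saddle point, as the Hammond postulate. Eight of ten or more of the steps of this step's class keep within 4 points of its median; allow for as much on a next step of the class; less far the less uphill that next step is.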